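The bonds to make and break all stand in one line: `CCO[C:9]1=[C:4](Cl)[CH2:7][N:6]=[N:8][CH2:5]1>>CCO[C:9]([C:4](Cl)=[CH2:7])=[CH2:5].[N:6]#[N:8]`. C7-N6 and C5-N8 break. C7-C4 and C9-C5 each rise to a double bond, C4-C9 drops to a single bond, and N8-N6 becomes the triple bond of the dinitrogen that leaves. As drawn, from left to right, this step is a retro-Diels-Alder loss of dinitrogen from a 3,6-dihydropyridazine to a diene.

The ring as drawn has six atoms. Chlorine sits on C4 and the ethoxy group on C9, and each stays on its carbon through the step. C7 and C5 are the two methylene ends attached to nitrogen, and they become the terminal carbons of the diene. The saddle point and the minima on both sides were optimised at B3LYP-D3(BJ)/def2-SVP in gas phase, and every other level here is a single point on those same structures.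

A chemist reading a paper sees one barrier at one level, so three questions are open. How high is the climb from the ring to the saddle point? How far apart do the levels put that number? What does each level give for the products against the ring?

For a start, what follows is electronic energy at B3LYP-D3(BJ)/def2-SVP in the gas phase wherever nothing else is named, with each barrier counted from the reactant at its lowest located minimum. Across the levels, the barrier in electronic energy above the reactant at its lowest located minimum in the gas phase, always with the saddle point and the minima on both sides as optimised at B3LYP-D3(BJ)/def2-SVP, comes to 11.8 kcal/mol at B3LYP-D3(BJ)/def2-SVP, 12.3 kcal/mol at B3LYP/def2-SVP, 9.4 kcal/mol at B3LYP-D3(BJ)/def2-TZVP, 13.2 kcal/mol at PBE0-D3(BJ)/def2-TZVP, 13.8 kcal/mol at ωB97M-V/def2-TZVP and 14.4 kcal/mol at ωB97X-D/6-311+G(d,p).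

The other end of the step holds the diene `C=C(Cl)C(=C)OCC` and dinitrogen `N#N`. For that pair the calculation has a -35.3 kcal/mol reaction energy in electronic energy between the separate, relaxed molecules of the two sides at B3LYP-D3(BJ)/def2-SVP in the gas phase. A second pass over the same structures brings a -39.4 kcal/mol reaction energy in electronic energy between the separate, relaxed molecules of the two sides at B3LYP/def2-SVP//B3LYP-D3(BJ)/def2-SVP in the gas phase. Two further single points give a -41.3 kcal/mol reaction energy in electronic energy between the separate, relaxed molecules of the two sides at B3LYP-D3(BJ)/def2-TZVP//B3LYP-D3(BJ)/def2-SVP in the gas phase and a -31.9 kcal/mol reaction energy in electronic energy between the separate, relaxed molecules of the two sides at PBE0-D3(BJ)/def2-TZVP//B3LYP-D3(BJ)/def2-SVP in the gas phase. The remaining two give a -41.2 kcal/mol reaction energy in electronic energy between the separate, relaxed molecules of the two sides at ωB97M-V/def2-TZVP//B3LYP-D3(BJ)/def2-SVP in the gas phase and a -37.8 kcal/mol reaction energy in electronic energy between the separate, relaxed molecules of the two sides at ωB97X-D/6-311+G(d,p)//B3LYP-D3(BJ)/def2-SVP in the gas phase.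

Back to the barrier, with five single points set against the level of the geometry, in the same order as above. Start with B3LYP/def2-SVP, which keeps the basis set. In electronic energy in the gas phase, the change from B3LYP-D3(BJ)/def2-SVP to B3LYP/def2-SVP//B3LYP-D3(BJ)/def2-SVP moves the barrier, counted from the reactant at its lowest located minimum, by 0.5 kcal/mol, which counts as about the same. Next comes B3LYP-D3(BJ)/def2-TZVP, which swaps the basis set alone. In electronic energy in the gas phase, the change from B3LYP-D3(BJ)/def2-SVP to B3LYP-D3(BJ)/def2-TZVP//B3LYP-D3(BJ)/def2-SVP lowers the barrier, counted from the reactant at its lowest located minimum, by 2.4 kcal/mol. Then PBE0-D3(BJ)/def2-TZVP brings a new functional on that same basis set. In electronic energy in the gas phase, the change from B3LYP-D3(BJ)/def2-SVP to PBE0-D3(BJ)/def2-TZVP//B3LYP-D3(BJ)/def2-SVP raises the barrier, counted from the reactant at its lowest located minimum, by 1.5 kcal/mol. A third functional on that basis set is ωB97M-V/def2-TZVP. In electronic energy in the gas phase, the change from B3LYP-D3(BJ)/def2-SVP to ωB97M-V/def2-TZVP//B3LYP-D3(BJ)/def2-SVP raises the barrier, counted from the reactant at its lowest located minimum, by 2.0 kcal/mol. The end of the list is ωB97X-D/6-311+G(d,p), with a fourth functional and a basis set of its own. In electronic energy in the gas phase, the change from B3LYP-D3(BJ)/def2-SVP to ωB97X-D/6-311+G(d,p)//B3LYP-D3(BJ)/def2-SVP raises the barrier, counted from the reactant at its lowest located minimum, by 2.6 kcal/mol.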